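`O=[C:1]=[CH:7]Cl.C1CO[CH:9]=[CH:5]C1`

On the ketene a chlorine and a hydrogen sit on C7, and C1 carries the oxygen; on the alkene a ring oxygen sits directly on C9 and a ring methylene group on C5: `O=[C:1]=[CH:7]Cl.C1CO[CH:9]=[CH:5]C1>>O=[C:1]1[C@H:7](Cl)[C@H:5]2CCCO[C@@H:9]12`. The step drawn here, read from left to right, is a [2+2] cycloaddition of a ketene with an alkene to a cyclobutanone.

The ketene has four heavy atoms: an oxygen doubly bonded to C1, C1 doubly bonded to C7, and a chlorine on C7. The alkene is a six-membered ring of five carbons and one oxygen. Its one double bond runs between C9 and C5, and each of these two carbons bears one hydrogen. From C5 the ring runs through three methylene groups in a row to the oxygen, and the oxygen closes the ring onto C9.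

The step joins the two molecules at two pairs of carbons. The chlorine-bearing carbon of the ketene pairs with the alkene carbon that carries the methylene group, and the C7-C5 bond forms. The central carbon of the ketene pairs with the alkene carbon that carries the oxygen, and the C1-C9 bond forms. In the same step the C7-C1 bond drops to a single bond, and the C9-C5 bond drops to a single bond.

New in the product is an all-carbon four-membered ring of C1, C7, C5 and C9, which shares the C9-C5 bond with the six-membered ring. C1 is now a ring carbonyl carbon, and C7 bears its chlorine and hydrogen between C1 and C5. C7, C5 and C9 are stereocentres, drawn as one defined stereoisomer.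

Counted from the separated molecules: electronic energies, gas phase, geometries from B3LYP-D3(BJ)/def2-SVP throughout. -6.3 kcal/mol: by so much this step's barrier moves from B3LYP/def2-SVP, 24.4 kcal/mol, to B3LYP-D3(BJ)/def2-SVP, 18.1 kcal/mol. For that change the class's median is -6.1 kcal/mol over 86 steps computed alike; eight of ten lie between -7.0 kcal/mol and -5.3 kcal/mol; this step lies inside that span. What to allow for on a next step of this class computed alike: 0.9 kcal/mol around the barrier at B3LYP/def2-SVP with the class's median added, as in eight of ten or more of these steps. Tried on this step: 18.3 kcal/mol expected, 18.1 kcal/mol found at B3LYP-D3(BJ)/def2-SVP: off by 0.2 kcal/mol, inside the allowance.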